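Here is the forecaster's first look at the step: `CC(C)O[c:2]1[c:4]([O:1][CH2:5][CH:3]=[CH2:6])[cH:7][cH:8][cH:12][cH:10]1>>CC(C)O[C@:2]1([CH2:6][CH:3]=[CH2:5])[C:4](=[O:1])[CH:7]=[CH:8][CH:12]=[CH:10]1`. The step drawn here, read from left to right, is a Claisen-type [3,3]-sigmatropic rearrangement of an allyl vinyl or allyl aryl ether, sulfide or amine.

I read the drawing slowly. O1 is bonded to C4 and carries the allyl chain C5, C3, C6. C2 is bonded to C4 and carries the isopropoxy group. C2-C6 forms. O1-C5 breaks. C4-O1 rises to a double bond. C5-C3 rises to a double bond as well. C3-C6 drops to a single bond. The six-membered ring ends as a cyclohexadienone, and C2 ends fully substituted.

Now the forecaster's reasoning, step by step. The forecaster reasoned that giving up the benzene ring should make the step costly. It reasoned that the alkoxy group on C2 should raise the barrier further. The boat was expected to bring eclipsing and poorer overlap at the ends of the new bond. The forecaster concluded with one figure for the barrier.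

The lengths come next. The transition state should be somewhat dissociative. O1-C5 should be well stretched, and C2-C6 should still be long. The boat and the substituted C2 should make C2-C6 longer still. The forecaster guessed a figure for each of the two bonds. It reasoned that breaking would run ahead of making, and that the ring would give up its character only in part. It concluded that the transition state would be central.

Now the calculation. Six atoms form the ring at the saddle point, and the ring is a boat. The optimised structure has a single imaginary frequency of 254i cm-1.

I take the new bond. The path ends with C2-C6 at 1.58 Å at the product end of the path, and the saddle point has C2-C6 at 2.27 Å at the transition state. The forecast of 2.25 Å for C2-C6 was 0.02 Å too short, which counts as a hit.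

I take the breaking bond. The path opens with O1-C5 at 1.44 Å at the reactant end of the path, and the saddle point has O1-C5 at 2.40 Å at the transition state. The forecast of 1.95 Å for O1-C5 was 0.45 Å too short.

How far has each bond come? I need the conventions for that: the charges are IAO charges and the bond orders are of Wiberg's kind, in the IAO basis, at B3LYP-D3(BJ)/def2-SVP. The two reacting bonds show a C2-C6 bond order of 0.32 at the transition state and an O1-C5 bond order of 0.16. On the allyl chain I read a C5-C3 bond order of 1.61 and a C3-C6 bond order of 1.37. In the ring I read a C2-C4 bond order of 1.10 and a C10-C2 bond order of 1.23. At the oxygen I read a C4-O1 bond order of 1.51.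

I check the charge at O1 too. It runs from -0.37 e on O1 at the reactant end of the path to -0.47 e on O1 at the transition state. C5 runs from -0.04 e on C5 at the reactant end of the path to -0.18 e on C5 at the transition state.

Progress now. C2-C6 has made 36% of its change in bond order, and O1-C5 has made 82% of its change in bond order. The two forming and breaking bonds have made 59% of their change in bond order on average. The calculation also assigns a synchronicity of 0.60 at the transition state. The blind forecast that the transition state would be central holds: the saddle point is central.

That leaves the energies. I fix the convention: unless the sentence names something else, read every energy as electronic energy at ωB97M-V/def2-TZVP on geometries from B3LYP-D3(BJ)/def2-SVP in the gas phase and every barrier as measured from the reactant at its lowest located minimum. The two ends of the path stand apart by a reaction energy of 10.8 kcal/mol between the reactant and the product, each at its lowest located minimum, in electronic energy at ωB97M-V/def2-TZVP//B3LYP-D3(BJ)/def2-SVP in the gas phase.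

What does a continuum medium do? Going from the gas phase to the SMD (solvation model based on density) continuum model of toluene at B3LYP-D3(BJ)/def2-SVP, in electronic energy, moves the barrier, counted from the reactant at its lowest located minimum, by 0.3 kcal/mol: the two values count as about the same. I try the other medium as well. Going from the gas phase to the SMD (solvation model based on density) continuum model of acetonitrile at B3LYP-D3(BJ)/def2-SVP, in electronic energy, moves the barrier, counted from the reactant at its lowest located minimum, by 1.0 kcal/mol: the two values count as about the same.

Now the height of the climb. The barrier in electronic energy above the reactant at its lowest located minimum in the gas phase, always with the saddle point and the minima on both sides as optimised at B3LYP-D3(BJ)/def2-SVP, comes to 34.4 kcal/mol at B3LYP-D3(BJ)/def2-SVP, 43.7 kcal/mol at M06-2X/def2-TZVP, 39.0 kcal/mol at PBE0-D3(BJ)/def2-SVP, 43.2 kcal/mol at ωB97X-D/def2-SVP and 42.0 kcal/mol at ωB97M-V/def2-TZVP. The blind forecast of 36.0 kcal/mol for the barrier in electronic energy above the reactant at its lowest located minimum at ωB97M-V/def2-TZVP//B3LYP-D3(BJ)/def2-SVP in the gas phase was 6.0 kcal/mol too low.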